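Student: When `C[n:5]1[n:2][n:8][c:9](-c2ccccc2C=O)[n:6]1>>C[N-:5][N+:6]#[C:9]c1ccccc1C=O.[N:2]#[N:8]` runs, which bonds change, how high is the climb, and where along the path does the transition state stand?

Tutor: Let us begin with the forecaster, who could see the structures, the bonds that change, the level, the medium and what was asked. It could see no number of the calculation. Read the drawing the way it was available. The five-membered ring runs N5, N2, N8, C9, N6 and back to N5. N5 carries the methyl group. C9 carries a benzene ring with a formyl group on the neighbouring ring carbon. Two bonds break, C9-N8 and N5-N2, and these are the two ring bonds on either side of the pair N2 and N8. That pair leaves as dinitrogen, while N5, N6 and C9 stay behind as one open chain.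

The step drawn here, read from left to right, is a loss of dinitrogen from a 2,5-disubstituted tetrazole to a nitrile imine.

The forecaster reasoned that the ring would give up its special stabilisation and that the product dipole would lie high in energy. It argued that only the strength of the new nitrogen-nitrogen triple bond should keep the step from being very uphill. The forecaster thought that the formyl group would push the barrier up slightly. It reasoned that the methyl group on N5 would give a little back, and it concluded that the two effects would roughly cancel. For the geometry, the forecaster reasoned that breaking C9-N8 would be the most directly repaid by the triple-bond character growing at C9-N6 and N2-N8. It expected C9-N8 to be stretched further than N5-N2 at the transition state. The forecaster judged that the transition state would be central because the step would be uphill and the ring would lose its stabilisation.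

Now to the calculation, and to the energy. What follows is electronic energy at ωB97M-V/def2-TZVP on geometries from B3LYP-D3(BJ)/def2-SVP in the gas phase wherever nothing else is named, with each barrier counted from the reactant at its lowest located minimum. The calculation gives a barrier of 52.4 kcal/mol in electronic energy above the reactant at its lowest located minimum at ωB97M-V/def2-TZVP//B3LYP-D3(BJ)/def2-SVP in the gas phase. The blind forecast of 38.0 kcal/mol for the barrier in electronic energy above the reactant at its lowest located minimum at ωB97M-V/def2-TZVP//B3LYP-D3(BJ)/def2-SVP in the gas phase was 14.4 kcal/mol too low. Between the two ends of the step lies a reaction energy of 25.0 kcal/mol in electronic energy between the separate, relaxed molecules of the two sides at ωB97M-V/def2-TZVP//B3LYP-D3(BJ)/def2-SVP in the gas phase.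

Turn next to the geometry of the breaking bonds. Along the path, C9-N8 runs from a C9-N8 distance of 1.36 Å at the reactant end of the path to a C9-N8 distance of 1.78 Å at the transition state. The forecast of 2.05 Å for C9-N8 was 0.27 Å too long. The path for N5-N2 goes from an N5-N2 distance of 1.33 Å at the reactant end of the path to an N5-N2 distance of 2.14 Å at the transition state. The forecast of 1.85 Å for N5-N2 was 0.29 Å too short.

Lengths are one measure, and the electrons give another. Charges are IAO charges and bond orders are Wiberg bond orders in the IAO basis, at B3LYP-D3(BJ)/def2-SVP. The bond order of C9-N8 at the transition state, 0.54, is larger than that of N5-N2, 0.34. The two bonds that gain order stand beside them, with a bond order of 1.80 for C9-N6 at the transition state and a bond order of 2.50 for N2-N8. On N5, the path takes the charge from 0.15 e on N5 at the reactant end of the path to -0.15 e on N5 at the transition state. On N8, it goes from -0.22 e on N8 at the reactant end of the path to -0.06 e on N8 at the transition state.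

How far have the breaking bonds come? C9-N8 stands at 60% of its change in bond order, and N5-N2 stands at 74% of its change in bond order. The two breaking bonds have made 67% of their change in bond order on average, and the calculation places there a synchronicity of 0.89 at the transition state. Along the path the bonds change in one stage.

That leaves the place of the saddle point on the path. The blind forecast that the transition state would be central does not hold: the transition state is late.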